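How far along its path does the saddle point of the step `CC(C)[C:7]([CH:9]=[CH2:3])=[O:8].C1[CH:6]=[CH:5]1>>CC(C)[C:7]1=[CH:9][CH2:3][C@H:6]2C[C@H:5]2[O:8]1` lie, and where does that position stand among the steps of its class?

The ring in which the bonds change holds six reacting atoms at the saddle point, running O8, C7, C9, C3, C6, C5 and back to O8, and the shape of the transition state is endo.

The step drawn here, read from left to right, is a hetero-Diels-Alder reaction of a heterodiene with an alkene.

The heterodiene is `[CH2:3]=[CH:9][C:7](=[O:8])C(C)C`, an enone. O8 is the carbonyl oxygen on C7, C7 is joined to C9, and C9 is joined to the terminal methylene carbon C3 by a double bond. C7 bears an isopropyl group, C9 bears one hydrogen and C3 bears two. The alkene is `[CH:5]1=[CH:6]C1`, cyclopropene, a ring of three carbons. C5 and C6 are joined by its double bond and each carries one hydrogen. The third ring atom is an unlabelled methylene carbon bonded to C5 and to C6, and the alkene carbons carry no other substituent.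

Two bonds form in this step. C3-C6 forms between the methylene end of the heterodiene and one alkene carbon. O8-C5 forms between the carbonyl oxygen and the other alkene carbon. Around the ring, C7-O8 drops to a single bond, C3-C9 drops to a single bond, and C9-C7 rises to a double bond. C6-C5 drops to a single bond as well. No bond of the reactants breaks outright: each of these four changes its order.

The product is `CC(C)[C:7]1=[CH:9][CH2:3][C@H:6]2C[C@H:5]2[O:8]1`. In it O8 is bonded to C7 and to C5, and C3 is a methylene carbon between C9 and C6. C7 still bears the isopropyl group and is now joined to C9 by the double bond. C5 and C6 stay in the three-membered ring, which is now fused to the ring closed by the new bonds, and each is a stereocentre as drawn.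

Counted from the complex of the two partners, the energies are electronic, at B3LYP-D3(BJ)/def2-SVP in the gas phase; how far a bond has come is measured by the share made of its change in Wiberg bond order from end to end of the path.

The step has a barrier of 10.5 kcal/mol and a reaction energy of -51.4 kcal/mol.

The saddle point has C3-C6 at 2.14 Å (bond order 0.37) and O8-C5 at 2.27 Å (bond order 0.21).

28%: so far, on the mean, the two forming bonds have come at the saddle point; over 165 steps of the class, computed alike, the median is 35%, and the middle eight tenths run from 28% to 42%: this step lies at the lower edge of that span, within a point of its end.

Cut in two at their median reaction energy, -29.0 kcal/mol, these steps part so: the more downhill half has its saddle points at a median of 30%, the other half at 39%: in this class the bonds have come less far at the saddle points of the more downhill steps; this step is of the more downhill half.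

The 87 classes computed alike, cut in three by their median reaction energies: in the most downhill third (-107.9 kcal/mol to -31.5 kcal/mol) the classes' saddle points lie at a median of 27%, in the middle third at 39%, in the third at the uphill end (-9.5 kcal/mol to +39.7 kcal/mol) at 51%; this step's class, at -29.0 kcal/mol, is of the middle third; for related steps textbooks know this direction, the more downhill the earlier the saddle point, as the Hammond postulate.

Over the steps of this step's class the bond in C3-C6's place is the further along at the saddle point in 63 of every 100, the one in O8-C5's place in 0; in 37 the two are level or no call can be made; in this step C3-C6 is the further along.

A next step of this step's class has 7 points to allow for around the class's median: eight of ten or more of its steps keep within that; less far the more downhill that next step is.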